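Which bonds change in the step `CCC(=O)[N-:6][N+:9](C)=[CH2:3].CS[C:5]#[C:7]C>>CCC(=O)[N:6]1[N:9](C)[CH2:3][C:7](C)=[C:5]1SC`, and how does the computed barrier of this step stand in its class?

The step drawn here, read from left to right, is a 1,3-dipolar cycloaddition of an azomethine imine to an alkyne.

In the azomethine imine, N6 carries a propanoyl group and the formal negative charge. N9, its neighbour, carries a methyl group and the formal positive charge, and a double bond joins it to C3, a methylene end. In the alkyne, a triple bond joins C5, which carries a methylthio group, to C7, which carries a methyl group. Two bonds form: C3-C7 joins the methylene end to the alkyne carbon with the methyl group, and N6-C5 joins the nitrogen with the propanoyl group to the alkyne carbon with the methylthio group. C3-N9 drops to a single bond, and C7-C5 drops to a double bond. The product carries no formal charges and contains a five-membered ring, with N6, N9, C3, C7 and C5 in that order.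

The level is B3LYP-D3(BJ)/def2-SVP throughout, and the kind of energy is electronic; the zero of every barrier is the separated molecules; every structure stays as optimised in the gas phase; a solvent model changes the energy alone. For this step the calculation gives a barrier of 9.4 kcal/mol in a conductor-like polarizable continuum model of acetonitrile and of 9.6 kcal/mol in the SMD (solvation model based on density) continuum model of acetonitrile, and the shift is +0.2 kcal/mol. Across the 207 steps counted in this class, the barrier shifts by a median of -0.7 kcal/mol, in eight of ten steps by -1.3 kcal/mol to -0.3 kcal/mol; this step belongs to those counted and lies above that span. For a further step that belongs to this class, take 0.7 kcal/mol off its barrier in the conductor-like model of acetonitrile to estimate the one in the SMD model of acetonitrile; the margin on that is 0.6 kcal/mol (so far does the span reach from its median); the margin speaks of the shift alone and leaves open whether either model is right; more than half of the median shift is margin here (0.6 kcal/mol of 0.7 kcal/mol): the direction carries to a further step, the size much less so. On the present step 9.4 kcal/mol less 0.7 kcal/mol comes out at 8.7 kcal/mol; in the SMD model of acetonitrile the calculation finds 9.6 kcal/mol; the gap, 0.9 kcal/mol, lies outside the margin; the barrier in the conductor-like model of acetonitrile, left as it is, lies 0.2 kcal/mol from the value computed in the SMD model of acetonitrile: nearer than the rule's estimate.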